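Question: how does `[H]/N=C(C)/C(O)=C\N` close to `CC1=C(O)C(N)N1`, how high is the barrier, and where on the path does the transition state lie?

Start from the drawn structures. With labels the reactant is `[H]/[N:9]=[C:8](C)/[C:1](O)=[CH:4]\N`. N9 carries one hydrogen and is double-bonded to C8, which bears a methyl group. C8 is joined to C1, which bears a hydroxyl group. C1 is double-bonded to C4, which carries one hydrogen and an amino group. N9 and C4 are thus the two ends of a chain of four atoms. In the product these ends are joined, so a ring closes. C4-N9 forms, and it is the only new bond; none breaks. C8-N9 drops to a single bond, C1-C4 drops to a single bond, and C1-C8 rises to a double bond. In the transition state the reacting atoms form a ring of four atoms.

What would one expect from the structures alone? The forecaster reasoned that a closure to so small a ring should be costly, and that the conjugation of the open chain would be given up. It reasoned that the amino group and the hydroxyl group could push electron density toward the imine nitrogen, which should ease the closure only slightly; it was mistaken about the hydroxyl group, which is cross-conjugated with the imine and donates toward C4 instead. The methyl group was thought to be a spectator. The forecaster judged the product to lie above the reactant in energy, so it expected a late transition state. It argued that a path with a single forming bond and no intermediate should run in one stage.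

Now follow the path itself from the reactant end. Two conventions come first. For energies, unless something else is named, an energy here is an electronic energy at B3LYP-D3(BJ)/def2-SVP in the gas phase, and a barrier is counted from the minimum at the reactant end of the path. For bonding, by bond order is meant the Wiberg bond order in the IAO basis.

The thing to watch is the gap between the two chain ends. On the way up, at 24% of the stretch of the path in which the bonds change the electronic energy at B3LYP-D3(BJ)/def2-SVP in the gas phase is 50.6 kcal/mol above the minimum at the reactant end of the path, with C4-N9 at 2.33 Å (bond order 0.23). Where is the top? In the calculation the transition state comes at 42% of the stretch of the path in which the bonds change. The climb to it is a barrier in electronic energy above the minimum at the reactant end of the path at B3LYP-D3(BJ)/def2-SVP in the gas phase that comes to 54.4 kcal/mol. A single-point energy on the same geometry yields a barrier in electronic energy above the minimum at the reactant end of the path at ωB97M-V/def2-TZVP//B3LYP-D3(BJ)/def2-SVP in the gas phase that comes to 54.0 kcal/mol. As to the height, the blind forecast of 42.0 kcal/mol for the barrier in electronic energy above the minimum at the reactant end of the path at B3LYP-D3(BJ)/def2-SVP in the gas phase came out 12.4 kcal/mol too low. Concerning its place on the path, the blind forecast that the transition state would be late does not hold: judged by how far the bond changes have come, the transition state is early.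

Beyond the top, look again at the same pair of atoms and at the energy that remains. At the product end, at 100% of the stretch of the path in which the bonds change the electronic energy at B3LYP-D3(BJ)/def2-SVP in the gas phase is 33.8 kcal/mol above the minimum at the reactant end of the path, with C4-N9 at 1.61 Å (bond order 0.86). The blind forecast that the path would run in one stage holds: along the path the bonds change in one stage.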